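Let us put the step on the board and read it: `Clc1ccc([CH:1]=[N+:2]=[N-:7])cc1.c1cc(C[C:9]#[CH:3])co1>>Clc1ccc([C@H:1]2[N:2]=[N:7][C:9](Cc3ccoc3)=[CH:3]2)cc1`. On the left, C1 carries one hydrogen and a chlorophenyl ring, with the chlorine para to the point of attachment. C1 is bonded to N2, and N2 is bonded to the terminal N7. In the other molecule, C3 is the alkyne end with its hydrogen, and C9 carries a methylene group that links it to a furan ring. As drawn, from left to right, this step is a 1,3-dipolar cycloaddition of a diazo compound to an alkyne.

On the right we find C1-C3 and N7-C9 as new bonds, closing a ring of C1, N2, N7, C9 and C3. C1-N2 drops to a single bond. C3-C9 is drawn triple on the left and double on the right. At the saddle point the reacting atoms form a ring of five atoms.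

How high is the climb to that saddle point, and how far does the number depend on the level we use? The saddle point and the minima on both sides are optimised at B3LYP-D3(BJ)/def2-SVP, and every other level here is a single point on those structures. Here the level is B3LYP-D3(BJ)/def2-SVP in the gas phase, energies are told in electronic energy and a barrier is measured from the separated molecules, save where something else is named. The calculation finds a barrier that comes to 12.8 kcal/mol above the separated molecules, in electronic energy at B3LYP-D3(BJ)/def2-SVP in the gas phase. For the whole step it has a reaction energy of -51.1 kcal/mol between the separate, relaxed molecules of the two sides, in electronic energy at B3LYP-D3(BJ)/def2-SVP in the gas phase.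

What do we see when we change the basis set alone and turn to B3LYP-D3(BJ)/6-31G(d)? The saddle point now comes with a barrier that comes to 11.0 kcal/mol above the separated molecules, in electronic energy at B3LYP-D3(BJ)/6-31G(d)//B3LYP-D3(BJ)/def2-SVP in the gas phase. In electronic energy in the gas phase, the change from B3LYP-D3(BJ)/def2-SVP to B3LYP-D3(BJ)/6-31G(d)//B3LYP-D3(BJ)/def2-SVP lowers the barrier, counted from the separated molecules, by 1.8 kcal/mol. The whole step stands at a reaction energy of -55.3 kcal/mol between the separate, relaxed molecules of the two sides, in electronic energy at B3LYP-D3(BJ)/6-31G(d)//B3LYP-D3(BJ)/def2-SVP in the gas phase.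

Now we keep the basis set of the geometry and take another functional, ωB97X-D/def2-SVP. Here the saddle point carries a barrier that comes to 15.9 kcal/mol above the separated molecules, in electronic energy at ωB97X-D/def2-SVP//B3LYP-D3(BJ)/def2-SVP in the gas phase. In electronic energy in the gas phase, the change from B3LYP-D3(BJ)/def2-SVP to ωB97X-D/def2-SVP//B3LYP-D3(BJ)/def2-SVP raises the barrier, counted from the separated molecules, by 3.1 kcal/mol. For the whole step we write down a reaction energy of -57.6 kcal/mol between the separate, relaxed molecules of the two sides, in electronic energy at ωB97X-D/def2-SVP//B3LYP-D3(BJ)/def2-SVP in the gas phase.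

The last level on our board differs from the geometry's own level in both functional and basis set. For the whole step we now have a reaction energy of -54.7 kcal/mol between the separate, relaxed molecules of the two sides, in electronic energy at ωB97M-V/def2-TZVP//B3LYP-D3(BJ)/def2-SVP in the gas phase. The saddle point comes with a barrier that comes to 16.2 kcal/mol above the separated molecules, in electronic energy at ωB97M-V/def2-TZVP//B3LYP-D3(BJ)/def2-SVP in the gas phase. In electronic energy in the gas phase, the change from B3LYP-D3(BJ)/def2-SVP to ωB97M-V/def2-TZVP//B3LYP-D3(BJ)/def2-SVP raises the barrier, counted from the separated molecules, by 3.4 kcal/mol.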